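What barrier does this step have in each of two kinds of calculation, and what do I allow for on a next step of its class?

Let us read the structures before any energy, beginning with the reaction as drawn: `FC(F)[C:2]#[N+:3][S-:8].C[C:7](c1cccnc1)=[CH2:1]>>C[C@:7]1(c2cccnc2)[S:8][N:3]=[C:2](C(F)F)[CH2:1]1`. As drawn, from left to right, this step is a 1,3-dipolar cycloaddition of a nitrile sulfide to an alkene.

Look first at the groups on the reacting atoms. In `FC(F)[C:2]#[N+:3][S-:8]`, C2 carries a difluoromethyl group, a carbon with one hydrogen and two fluorines, and a triple bond joins C2 to N3. N3 bears the formal positive charge and is bonded to the terminal sulfur S8, which bears the formal negative charge. In `[CH2:1]=[C:7](C)c1cccnc1`, the double bond joins C1 and C7. C1 is a methylene end, with two hydrogens and no other group. C7 carries a methyl group and a pyridine ring, attached at a ring carbon with one further ring carbon between it and the ring nitrogen.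

Now pair the ends as drawn. S8 goes to C7, the carbon with the methyl group and the pyridine ring, and C2 goes to the methylene end C1. Two bonds form, C2-C1 and S8-C7. The triple bond C2-N3 drops to a double bond, and the double bond C1-C7 drops to a single bond.

What is new in `C[C@@:7]1(c2cccnc2)[CH2:1][C:2](C(F)F)=[N:3][S:8]1` is a five-membered ring that holds sulfur and nitrogen side by side, and the formal charges are gone. C7 is now a stereocentre, bearing S8, C1, the methyl group and the pyridine ring. C2 bears the difluoromethyl group and C1, with its double bond to N3.

Barriers from the complex of the two partners, in electronic energy, in the gas phase, on geometries optimised at B3LYP-D3(BJ)/def2-SVP. The two molecules first bind to a complex that lies 0.5 kcal/mol below them at B3LYP/def2-SVP; from the separated molecules the saddle point stands at 6.5 kcal/mol: the barriers here count from the complex, where the climb starts. The depth of the complex is no sharp number here: in a double-zeta basis close partners borrow each other's basis functions, and that lowers both the complex and the transition state by a few kcal/mol against the separated molecules. -0.7 kcal/mol: by so much this step's barrier moves from B3LYP/def2-SVP, 7.0 kcal/mol, to B3LYP-D3(BJ)/def2-SVP, 6.3 kcal/mol. The class's own record, 667 steps computed alike: a median move of -2.7 kcal/mol, eight of ten from -3.8 kcal/mol to -1.2 kcal/mol: this step lies over the upper end of that span. For a next step of this class computed alike: add the class's median to the barrier at B3LYP/def2-SVP and allow for 1.5 kcal/mol: in eight of ten or more of these steps the sum lay that near the barrier at B3LYP-D3(BJ)/def2-SVP. For this step the sum is 4.3 kcal/mol and the barrier at B3LYP-D3(BJ)/def2-SVP 6.3 kcal/mol: 2.0 kcal/mol apart, outside the allowance; without the median added the miss is 0.7 kcal/mol; this step is one of the 667 steps counted.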